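In `C[S@:8]([CH2:4][CH3:9])=[N:7]C(=O)OC1CCCC1>>[CH2:9]=[CH2:4].C[S:8][NH:7]C(=O)OC1CCCC1` the bonds to make and break are H9-N7, to be made, and H9-C9 and C4-S8, to be broken. The step drawn here, read from left to right, is a syn elimination of a sulfilimine over five centres, the nitrogen taking the beta hydrogen, giving an alkene and a sulfenamide. On the left stands one molecule, `[CH3:9][CH2:4][S@@:8](C)=[N:7]C(=O)OC1CCCC1`. Its sulfur, S8, carries three partners: a methyl group, an ethyl group attached through C4, and N7 by a double bond. C4 is the methylene end of that ethyl group, and C9 is its methyl end, the carbon that holds H9. N7 carries a carbonyl carbon, which also holds an oxygen leading to a cyclopentyl ring. That ring has five carbons. On the right stand two molecules. One is ethene, `[CH2:9]=[CH2:4]`, made of C4 and C9; C9-C4 rises to a double bond. The other is the sulfenamide `C[S:8][NH:7]C(=O)OC1CCCC1`. H9 passes from C9 to N7, and the new H9-N7 bond gives a nitrogen with three single bonds: to S8, to H9 and to the carbonyl carbon. S8 is bonded to two partners on this side, the methyl group and N7, and its link to N7 is drawn single. Each reaction energy is taken between the separate, relaxed molecules of the two sides; one set of geometries, optimised at B3LYP-D3(BJ)/def2-SVP, serves both levels; the comparison is of electronic energies in the gas phase. For this step the calculation gives a reaction energy of -2.7 kcal/mol at M06-2X/def2-TZVP and of -1.8 kcal/mol at ωB97M-V/def2-TZVP: the reaction energy shifts by +0.9 kcal/mol. In this class, with 95 steps counted, the same change of level shifts the reaction energy by +1.0 kcal/mol in the median, by +0.6 kcal/mol to +1.4 kcal/mol in eight of ten; among those counted, this step lies inside that span. As to a further step of the class, add 1.0 kcal/mol to its reaction energy at M06-2X/def2-TZVP to estimate the one at ωB97M-V/def2-TZVP, allowing 0.4 kcal/mol, as far as that span reaches from the median; that margin is on the change of level alone. Applied to this step, the rule turns -2.7 kcal/mol into -1.7 kcal/mol (plus 1.0 kcal/mol), against -1.8 kcal/mol at ωB97M-V/def2-TZVP, a gap of 0.1 kcal/mol, inside the margin; without the median shift the two values lie 0.9 kcal/mol apart.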